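`CO[c:2]1o[cH:1][cH:3][cH:7]1.C1COC([CH:9]=[O:6])O1>>CO[C@:2]12O[C@H:1]([CH:3]=[CH:7]1)[C@@H:9](C1OCCO1)[O:6]2`

`Cl[c:2]1o[cH:1][cH:3][cH:7]1.C1COC([CH:9]=[O:6])O1>>Cl[C@:2]12O[C@H:1]([CH:3]=[CH:7]1)[C@@H:9](C1OCCO1)[O:6]2`

The pair shown is made of two reactions of a single class: each time, from left to right as drawn, a hetero-Diels-Alder reaction of a diene with a heterodienophile.

One group separates the two reactions: a methoxy group on C2 in the methoxy member, a chlorine atom on C2 in the chloro member. On the left-hand side of each stand two molecules: the furan that carries this group, and an aldehyde with carbonyl carbon C9, carbonyl oxygen O6 and a dioxolane ring on C9. On the right-hand side of each stands one molecule, a bicyclic adduct in which the furan oxygen bridges C1 and C2. Two new bonds link the two molecules in both members: C1-C9 forms and C2-O6 forms. The double bonds of the left-hand side are gone: C1-C3, C7-C2 and C9-O6 each drops to a single bond. C3-C7 rises to a double bond. The changed group sits directly on an atom whose bonds change. On the left-hand side, C2 is a furan ring carbon bearing the group, double-bonded to C7 and joined to the ring oxygen. On the right-hand side, C2 bears the group, the bridging oxygen, C7 and O6, all through single bonds.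

The four numbers rest on the structures optimised at B3LYP-D3(BJ)/def2-SVP; a difference of 1.0 kcal/mol or less is too close to call; above that, the lower reaction energy is the more negative or less positive one; a reaction energy is, for both members, the difference between the separate, relaxed molecules of the two sides, left-hand side subtracted from right-hand side; gas phase and electronic energy are common to the four reaction energies.

For the reaction energy at B3LYP-D3(BJ)/def2-SVP the calculation returns -6.4 kcal/mol for the methoxy member and -1.5 kcal/mol for the chloro member: a difference of 4.9 kcal/mol, and the methoxy member lies lower.

The methoxy member's reaction energy at ωB97M-V/def2-TZVP amounts to -10.4 kcal/mol, the chloro member's to -4.6 kcal/mol: the methoxy member is lower in reaction energy by 5.8 kcal/mol.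

The difference, the chloro member's reaction energy less the methoxy member's, is what a formal exchange would cost or give: the chloro member's reaction forwards together with the methoxy member's backwards.

Between B3LYP-D3(BJ)/def2-SVP and ωB97M-V/def2-TZVP the shifts in reaction energy are -4.0 kcal/mol for the methoxy member, -3.1 kcal/mol for the chloro member; with its sign, the difference is +4.9 kcal/mol before and +5.8 kcal/mol after the change, 0.9 kcal/mol apart.

The count for this class covers 1,499 pairs built from 1,358 reactions: the median shift of a reaction energy is 1.3 kcal/mol in size, the median change of a difference 0.5 kcal/mol; eight in ten differences change by 1.3 kcal/mol or less; 1,075 pairs can be ranked at B3LYP-D3(BJ)/def2-SVP, and at ωB97M-V/def2-TZVP the ranking is unchanged in 960, reversed in 2 and lost, as too close, in 113; the pairs counted for the class include this pair.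

If a further pair from the class is to be judged, take the difference at ωB97M-V/def2-TZVP to be its value at B3LYP-D3(BJ)/def2-SVP: within 1.3 kcal/mol of that value eight times out of ten; the lower member stays the lower in 960 of 1,075 pairs that can be ranked; a difference changes by 0.5 kcal/mol in the median, a reaction energy on its own shifts by 1.3 kcal/mol: at least twice as much; agreement between the two settings is counted; the accuracy of either level is a separate matter.

This pair: a change of 0.9 kcal/mol in the difference, within the 1.3 kcal/mol that covers eight pairs in ten; and the methoxy member keeps the lower reaction energy from B3LYP-D3(BJ)/def2-SVP to ωB97M-V/def2-TZVP.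

How often such an estimate holds was counted on some computed cases of the class; for further cases it may hold less often.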